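In `[CH:1]#[N+:9][CH2-:4].COC(OC)[C:7]#[CH:2]>>COC(OC)[C:7]1=[CH:2][CH2:4][N:9]=[CH:1]1`, two bonds have to be made, C1-C7 and C4-C2, and none is drawn as breaking. C1 is the terminal carbon on the triply bonded side of N9 in `[CH:1]#[N+:9][CH2-:4]`, and C4 is the methylene end, drawn with the negative formal charge, while N9 carries the positive one. C2 and C7 are the two alkyne carbons of `[CH:2]#[C:7]C(OC)OC`: C2 bears a hydrogen, and C7 bears the dimethoxymethyl group. C7-C2 and C1-N9 are each drawn as a triple bond on the left and as a double bond on the right. The drawing thus joins the substituted alkyne carbon to C1 and the alkyne end that bears hydrogen to the methylene end. The product `COC(OC)[C:7]1=[CH:2][CH2:4][N:9]=[CH:1]1` holds a five-membered ring and no formal charge. Going round it, one meets C7, C2, C4, N9 and C1.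

The step drawn here, read from left to right, is a 1,3-dipolar cycloaddition of a nitrile ylide to an alkyne.

Three questions stay open. How high is the climb to the saddle point of this step? Does that height stay put when the energy is evaluated differently on the same geometries? And what happens to it once a continuum solvent is introduced?

The setting, unless another is named: electronic energy, ωB97M-V/def2-TZVP//B3LYP-D3(BJ)/def2-SVP, the gas phase; a barrier is measured from the separated molecules. The saddle point of the step stands at a barrier of 6.7 kcal/mol above the separated molecules, in electronic energy at ωB97M-V/def2-TZVP//B3LYP-D3(BJ)/def2-SVP in the gas phase.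

Now the geometries are held fixed and the method of evaluation is varied. Set side by side, the barrier in electronic energy above the separated molecules in the gas phase, always with the saddle point and the minima on both sides as optimised at B3LYP-D3(BJ)/def2-SVP, comes to 4.3 kcal/mol at B3LYP-D3(BJ)/def2-SVP, 5.8 kcal/mol at M06-2X/6-311+G(d,p), 7.0 kcal/mol at M06-2X/def2-TZVP, 3.2 kcal/mol at PBE0-D3(BJ)/def2-SVP and 6.7 kcal/mol at ωB97M-V/def2-TZVP. Each shift that follows is counted against the level that supplied the geometries. Going from B3LYP-D3(BJ)/def2-SVP to M06-2X/6-311+G(d,p)//B3LYP-D3(BJ)/def2-SVP, in electronic energy in the gas phase, raises the barrier, counted from the separated molecules, by 1.5 kcal/mol. Next, going from B3LYP-D3(BJ)/def2-SVP to M06-2X/def2-TZVP//B3LYP-D3(BJ)/def2-SVP, in electronic energy in the gas phase, raises the barrier, counted from the separated molecules, by 2.7 kcal/mol. In the remaining comparison, going from B3LYP-D3(BJ)/def2-SVP to PBE0-D3(BJ)/def2-SVP//B3LYP-D3(BJ)/def2-SVP, in electronic energy in the gas phase, lowers the barrier, counted from the separated molecules, by 1.1 kcal/mol.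

The continuum solvents come last, with two models for each of two solvents. For the polar nitrile solvent, going from the gas phase to a conductor-like polarizable continuum model of acetonitrile at B3LYP-D3(BJ)/def2-SVP, in electronic energy, raises the barrier, counted from the separated molecules, by 2.2 kcal/mol, while going from the gas phase to the SMD (solvation model based on density) continuum model of acetonitrile at B3LYP-D3(BJ)/def2-SVP, in electronic energy, raises the barrier, counted from the separated molecules, by 1.6 kcal/mol. Turning to the aromatic solvent, going from the gas phase to a conductor-like polarizable continuum model of toluene at B3LYP-D3(BJ)/def2-SVP, in electronic energy, raises the barrier, counted from the separated molecules, by 1.2 kcal/mol, while going from the gas phase to the SMD (solvation model based on density) continuum model of toluene at B3LYP-D3(BJ)/def2-SVP, in electronic energy, moves the barrier, counted from the separated molecules, by 0.7 kcal/mol, which counts as about the same.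

Where does the path lead once the ring has closed? The path also has a reaction energy of -90.1 kcal/mol between the minima at the two ends of the path, in electronic energy at B3LYP-D3(BJ)/def2-SVP in the gas phase. The step has a reaction energy of -93.7 kcal/mol between the minima at the two ends of the path, in electronic energy at ωB97M-V/def2-TZVP//B3LYP-D3(BJ)/def2-SVP in the gas phase.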